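`C[C:3](C)=[CH:6]CC#N.C[C:2](=[O:4])[O:8][OH:5]>>C[C:3]1(C)[C@@H:6](CC#N)[O:5]1.C[C:2]([OH:4])=[O:8]`

`C[C:3](C)=[CH:6]C1OCCO1.C[C:2](=[O:4])[O:8][OH:5]>>C[C:3]1(C)[C@@H:6](C2OCCO2)[O:5]1.C[C:2]([OH:4])=[O:8]`

Each of the two reactions drawn here, read from left to right, is an epoxidation of an alkene by a peracid (the Prilezhaev reaction).

One change separates the cyanomethyl member from the 1,3-dioxolan-2-yl member: the group on C6. The cyanomethyl member has a methylene there, and that methylene carries the cyano group. The 1,3-dioxolan-2-yl member has a five-membered cyclic acetal there, attached through the ring carbon between its two oxygens. Note for later: C6 is one of the two alkene carbons and takes a new bond to O5, so the changed group sits directly on a reacting atom.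

Everything else is shared. C3, the other alkene carbon, bears two methyl groups, and C6 also bears one hydrogen. The oxidant is peracetic acid: C2 carries a methyl group, is double-bonded to O4 and single-bonded to O8, and O8 is joined to O5, which holds H5. C3-O5 and C6-O5 form, closing the epoxide. O5-O8 breaks, O5-H5 breaks, and H5-O4 forms. C3-C6 drops to a single bond, C2-O4 drops to a single bond, and O8-C2 rises to a double bond. The products are the epoxide, still carrying its group on C6, and acetic acid, with O8 as its carbonyl oxygen and O4 as its hydroxyl oxygen.

Two barriers that lie 1.0 kcal/mol or less apart count as too close to call; the energies in both media rest on the geometries optimised in the gas phase; every barrier below is an electronic energy at B3LYP-D3(BJ)/def2-SVP; either member's barrier starts from the separated molecules.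

The cyanomethyl member comes to a barrier of 9.2 kcal/mol in the gas phase, the 1,3-dioxolan-2-yl member to one of 4.8 kcal/mol; the gap is 4.4 kcal/mol, and the lower barrier is the 1,3-dioxolan-2-yl member's.

In a conductor-like polarizable continuum model of acetonitrile one finds a barrier of 8.0 kcal/mol for the cyanomethyl member and of 5.6 kcal/mol for the 1,3-dioxolan-2-yl member; between the two lies a gap of 2.4 kcal/mol, the 1,3-dioxolan-2-yl member being the lower.

The barriers move by -1.2 kcal/mol for the cyanomethyl member and by +0.8 kcal/mol for the 1,3-dioxolan-2-yl member between the gas phase and the conductor-like model of acetonitrile; with its sign, as the 1,3-dioxolan-2-yl member's barrier less the cyanomethyl member's, the gap reads -4.4 kcal/mol and then -2.4 kcal/mol: a move of 2.0 kcal/mol.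

With 539 pairs of 397 reactions of this class counted, a gap moves by 0.5 kcal/mol in the median where a barrier moves by 1.7 kcal/mol (sizes alone), and by 1.3 kcal/mol or less in eight pairs of ten; of the 380 pairs whose gap is called in the gas phase, the order is kept in the conductor-like model of acetonitrile by 320, turned round by 3 and too close to call for 57; the count holds this pair too.

When a further pair of the class is taken up, carry the gap over from the gas phase to the conductor-like model of acetonitrile unchanged and allow 1.3 kcal/mol, which covers eight cases of ten; the barriers themselves move at least twice as far: 1.7 kcal/mol in the median against 0.5 kcal/mol; the 1.3 kcal/mol comes from the spread of the gaps' moves and holds nothing of the error of the continuum model.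

This pair's gap moves by 2.0 kcal/mol, beyond the 1.3 kcal/mol that eight of ten keep; the 1,3-dioxolan-2-yl member has the lower barrier in the gas phase and in the conductor-like model of acetonitrile alike: the order holds.

How often such an estimate holds was counted on some computed cases of the class; for further cases it may hold less often.

Outside that comparison, on the same geometries, the more reliable ωB97M-V/def2-TZVP gives gas-phase barriers of 20.6 kcal/mol for the cyanomethyl member and 19.2 kcal/mol for the 1,3-dioxolan-2-yl member. In acetonitrile, by the same solvent shifts as above, they become 19.4 kcal/mol for the cyanomethyl member and 20.0 kcal/mol for the 1,3-dioxolan-2-yl member, so there the two barriers are too close to rank.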